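Note to self on `[NH:5]=[CH2:9].C=[C:6](C)[CH:2](NC)[NH2:7]>>[H]/[N:7]=[CH:2]/NC.C=[C:6](C)[CH2:9][NH2:5]`: C9-C6 and N5-H7 form, C6-C2 and H7-N7 break. Alongside them, C2-N7 rises to a double bond and C9-N5 drops to a single bond. Reading the left side: C2 carries N7, a methylamino group and C6, and C6 bears a methyl group and a methylene end, while the other molecule is just C9 doubly bonded to N5. On the right, C2 has N7 and the methylamino group, and C6 is joined to C9, with N5 as the amino end of that chain. H7 moves from N7 to N5. The double bond from C6 to its methylene end stays as drawn. C9, C6, C2, N7, H7 and N5 are the reacting atoms, and at the saddle point they form a ring of six atoms.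

The saddle point and the minima on both sides were optimised at B3LYP-D3(BJ)/def2-SVP in the gas phase; B3LYP/def2-SVP, M06-2X/def2-TZVP and ωB97M-V/def2-TZVP are single points on those geometries. What does each of those other levels do to the barrier, and by how much? How high is the saddle point at each level? And what becomes of the reaction energy from level to level?

For everything from here on, barriers are counted from the separated molecules; unless something else is named they are given in electronic energy, in the gas phase, at B3LYP-D3(BJ)/def2-SVP.

The level that keeps the basis set comes up now: set against B3LYP-D3(BJ)/def2-SVP, B3LYP/def2-SVP//B3LYP-D3(BJ)/def2-SVP raises the barrier, counted from the separated molecules, by 6.7 kcal/mol, both in electronic energy in the gas phase. Next are the two levels that share the other basis set. Taking them in turn, set against B3LYP-D3(BJ)/def2-SVP, M06-2X/def2-TZVP//B3LYP-D3(BJ)/def2-SVP raises the barrier, counted from the separated molecules, by 12.2 kcal/mol, both in electronic energy in the gas phase. For the other functional on that basis set, set against B3LYP-D3(BJ)/def2-SVP, ωB97M-V/def2-TZVP//B3LYP-D3(BJ)/def2-SVP raises the barrier, counted from the separated molecules, by 14.1 kcal/mol, both in electronic energy in the gas phase.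

Now the barriers themselves, level by level. Keeping the structures of the saddle point and of the minima on both sides as B3LYP-D3(BJ)/def2-SVP gave them, the barrier in electronic energy above the separated molecules in the gas phase is 48.0 kcal/mol at B3LYP-D3(BJ)/def2-SVP, 54.7 kcal/mol at B3LYP/def2-SVP, 60.2 kcal/mol at M06-2X/def2-TZVP and 62.1 kcal/mol at ωB97M-V/def2-TZVP.

Last, the two ends of the step: the products against the reactants, in the same order of levels. Here the calculation gives a reaction energy of -16.4 kcal/mol in electronic energy between the separate, relaxed molecules of the two sides at B3LYP-D3(BJ)/def2-SVP in the gas phase. The next level has a reaction energy of -18.4 kcal/mol in electronic energy between the separate, relaxed molecules of the two sides at B3LYP/def2-SVP//B3LYP-D3(BJ)/def2-SVP in the gas phase. The third level has a reaction energy of -15.3 kcal/mol in electronic energy between the separate, relaxed molecules of the two sides at M06-2X/def2-TZVP//B3LYP-D3(BJ)/def2-SVP in the gas phase, and the fourth has a reaction energy of -14.4 kcal/mol in electronic energy between the separate, relaxed molecules of the two sides at ωB97M-V/def2-TZVP//B3LYP-D3(BJ)/def2-SVP in the gas phase.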